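Two bonds have to be made in `[N-:6]=[N+:3]=[O:8].C[C:7]#[C:2]c1ccccc1Cl>>C[c:7]1[o:8][n:3][n:6][c:2]1-c1ccccc1Cl`: O8-C7 and N6-C2. Every atom of the two reactants stays in the drawn product. The reactant `[N-:6]=[N+:3]=[O:8]` is a chain of three atoms: N6 at one end, with a negative formal charge, N3 in the middle, with a positive formal charge, and O8 at the other end. The reactant `C[C:7]#[C:2]c1ccccc1Cl` holds a triple bond between C7 and C2; C7 bears a methyl group, and C2 bears a benzene ring with chlorine on the carbon next to the point of attachment. The two end atoms of the chain meet the two carbons of the triple bond: O8 goes to C7, and N6 goes to C2. The drawn product `C[c:7]1[o:8][n:3][n:6][c:2]1-c1ccccc1Cl` has a five-membered ring of O8, N3, N6, C2 and C7, with the methyl group on C7 and the chlorine-bearing benzene ring on C2, both outside the ring. In that ring, O8 has N3 and C7 as neighbours, N3 has O8 and N6, N6 has N3 and C2, and C2 has N6 and C7. O8-N3, N3-N6 and C7-C2 join the same atoms on both sides of the arrow and stand in the ring as well. The step drawn here, read from left to right, is a 1,3-dipolar cycloaddition of nitrous oxide to an alkyne.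

Two conventions hold for the figures that come next. Unless the sentence names something else, read every energy as electronic energy at B3LYP-D3(BJ)/def2-SVP in the gas phase and every barrier as measured from the complex of the two partners, and by bond order is meant the Wiberg bond order in the IAO basis. The pairs to watch are O8 with C7 and N6 with C2: at 4% of the stretch of the path in which the bonds change, the electronic energy at B3LYP-D3(BJ)/def2-SVP in the gas phase is 21.9 kcal/mol above the complex of the two partners, with O8-C7 at 2.36 Å (bond order 0.07), N6-C2 at 2.39 Å (0.08). Where does the transition state lie? The transition state is reached at 33% of the stretch of the path in which the bonds change. The calculation puts the climb to it at a barrier of 31.0 kcal/mol above the complex of the two partners, in electronic energy at B3LYP-D3(BJ)/def2-SVP in the gas phase. A second level of theory gives a barrier of 33.9 kcal/mol above the complex of the two partners, in electronic energy at ωB97M-V/def2-TZVP//B3LYP-D3(BJ)/def2-SVP in the gas phase. How far in bond order have the two forming bonds come there? At the transition state the two forming bonds stand, on average, at 27% of their change in bond order; under 40% counts as early and over 60% as late, so it is early; the per cent of the stretch measures something else, the place on the way. The path has a single stage. What do O8-C7 and N6-C2 look like beyond the transition state? At 74% of the stretch of the path in which the bonds change, the electronic energy at B3LYP-D3(BJ)/def2-SVP in the gas phase is 2.4 kcal/mol above the complex of the two partners, with O8-C7 at 1.67 Å (bond order 0.81), N6-C2 at 1.64 Å (0.91). At 74% of that stretch the path is not yet at its end: the energy there lies 38.4 kcal/mol above the minimum at the product end of the path. The step has a reaction energy of -36.0 kcal/mol between the minima at the two ends of the path, in electronic energy at B3LYP-D3(BJ)/def2-SVP in the gas phase.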